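`CCC[C:7]([O:3][CH2:2][CH:9]=[CH2:8])=[CH2:4]`

Ring first: at the saddle point the reacting atoms form a ring of six atoms, C4, C7, O3, C2, C9 and C8, and its shape is a boat. The step as drawn: `CCC[C:7]([O:3][CH2:2][CH:9]=[CH2:8])=[CH2:4]>>CCC[C:7](=[O:3])[CH2:4][CH2:8][CH:9]=[CH2:2]`.

Left side. C7 carries the propyl chain, O3 and a double bond to the methylene C4. O3 links on through the methylene C2 to C9, and C9 holds a double bond to the terminal methylene C8. So the reactant is an enol ether on one side of O3 and an allyl group on the other, and the six atoms run as an open chain from C4 to C8. The ends of that chain, C4 and C8, are each doubly bonded methylene carbons, and they share no bond yet.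

Right side. C7 still carries the propyl chain but now holds O3 as a ketone oxygen. C4 is a methylene joined to C8, C8 is a methylene joined to C9, and C9 holds a double bond to C2 at the new chain end.

What has to happen? C4-C8 forms and O3-C2 breaks: one bond made, one lost. The other four bonds change order: C7-O3 rises to a double bond, C2-C9 rises to a double bond, C4-C7 drops to a single bond, and C9-C8 drops to a single bond. Three curly arrows draw all of it. Neither side carries a formal charge, the two sides are isomers, and the propyl chain stands outside the six reacting atoms. What is left to work out is the height of the barrier.

Each number in a solvent rests on single points at the gas-phase geometries, in electronic energy at B3LYP-D3(BJ)/def2-SVP, and is set against the gas phase; the barrier is counted from the minimum at the reactant end of the path; up to 0.5 kcal/mol counts as about the same. The calculation gives the step a barrier of 29.7 kcal/mol in the gas phase. C2 enters bonded to O3 and leaves as a terminal methylene. Acetonitrile lowers the barrier by 1.2 kcal/mol in the conductor-like model and lowers it by 1.0 kcal/mol in SMD. Toluene lowers the barrier by 0.6 kcal/mol in the conductor-like model and lowers it by 0.6 kcal/mol in SMD. O3 enters as an ether oxygen and leaves as a ketone oxygen. Of the two solvents in the conductor-like model, acetonitrile gives the lower barrier, by 0.6 kcal/mol. Charges are IAO charges. The labelled atoms are C4, C7, O3, C2, C9 and C8 as drawn, and at them C4-C8 forms, O3-C2 breaks, C7-O3 rises to a double bond, C2-C9 rises to a double bond, C4-C7 drops to a single bond and C9-C8 drops to a single bond. Signs aside, the labelled atoms bear 0.16 e more charge at the transition state than at the reactant end of the path. Take 100 steps computed alike whose labelled atoms bear over 0.10 e more charge, signs aside, at the transition state: acetonitrile in the conductor-like model lowers the barrier in 64 of them, leaves it about the same in 20 and raises it in 16; this step is among the 64 with the lower barrier; in SMD acetonitrile lowers this step's barrier.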